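`[H]/N=[C:2](\[N:8]=[C:1](\N)O)[NH:4]N`

In which ring of atoms do the bonds of this step change, and what stands at each of those atoms?

The ring has four atoms at the saddle point, C1, N8, C2 and N4, in the reaction `[H]/N=[C:2](\[N:8]=[C:1](\N)O)[NH:4]N>>N=[C:2]=[N:8][C@:1](N)(O)[NH:4]N`.

A carbon-nitrogen bond forms, a carbon-nitrogen bond breaks, a carbon-nitrogen single bond becomes a double bond and a carbon-nitrogen double bond becomes a single bond: this pattern the step shares with the other members of its class, steps that start from one molecule, all from a public data set, all recomputed at one level.

Of a structure only the changing bonds, and which of them have an atom in common, decide on membership; 10 non-hydrogen atoms is the largest member's size.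

Take the reactant slowly. It is an open chain with two carbons joined through N8. C2 carries three nitrogens: a double bond to an imino nitrogen, a single bond to N8, and a single bond to N4. N4 bears one hydrogen and an amino group, and these two nitrogens form a hydrazine unit on C2. C1 carries a double bond to N8, an amino group and a hydroxyl group.

Now the changes at those four atoms. N4-C1 forms and N4-C2 breaks. C1-N8 drops to a single bond, and C2-N8 rises to a double bond. In the product, C1 bears four single bonds, to N4, N8, the amino group and the hydroxyl group, and it is drawn as a stereocentre. C2 bears two double bonds, to N8 and to the imino nitrogen, and nothing else: a carbodiimide unit.

Measured from the minimum at the reactant end of the path, the two barriers share one level, B3LYP-D3(BJ)/def2-SVP in the gas phase, which also gave geometries and harmonic frequencies; in this class one molecule passes through the saddle point.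

At absolute zero the vibrations still hold energy, the zero-point energy; its change up to the saddle point corrects the electronic barrier.

This step's barrier: 49.4 kcal/mol in electronic energy, 46.9 kcal/mol with zero-point energy; the correction is -2.5 kcal/mol.

-1.6 kcal/mol is the median correction over 99 of the class's steps, and -2.5 kcal/mol to -0.8 kcal/mol holds four in five of them; the step told here lies at the lower end of that range.

Taking 1.6 kcal/mol off the electronic barrier of each of these steps gave the one with zero-point energy to within 0.9 kcal/mol in at least four cases in five: the margin to keep.

Here: 47.8 kcal/mol with the median correction, 46.9 kcal/mol by the calculation: 0.9 kcal/mol apart, inside the margin.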